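`COc1cccc(/[CH:8]=[N+:1](/C)[O-:3])c1.C[C:2]#[C:9]Br`

Trace the step below from its two reactants to the ring they form, and state where its transition state lies and how high it stands.

Two bonds have to be made, C8-C2 and O3-C9. In the drawing, C8-N1 drops to a single bond, and C2-C9 goes from a triple to a double bond. Nothing is cut off either partner: every atom of both reactants stays in the product. The reaction as drawn is `COc1cccc(/[CH:8]=[N+:1](/C)[O-:3])c1.C[C:2]#[C:9]Br>>COc1cccc([C@@H:8]2[N:1](C)[O:3][C:9](Br)=[C:2]2C)c1`. The step drawn here, read from left to right, is a 1,3-dipolar cycloaddition of a nitrone to an alkyne.

On the left, C8 carries a hydrogen and the benzene ring with its methoxy group, and a double bond joins it to N1. N1 bears a methyl group and a positive formal charge, and O3, attached to N1, bears the negative one. In the other reactant, C2 carries a methyl group, C9 carries the bromine, and C2 and C9 share the triple bond. C8 pairs with C2, and O3 pairs with C9, so the atoms C8, N1, O3, C9 and C2 make up a five-membered ring in the product. In that ring, N1 keeps its methyl group and has lost its formal charge, as has O3. C9 keeps the bromine, C2 keeps its methyl group, and the ring double bond lies between C2 and C9. C8 has become a ring carbon with four different neighbours.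

What follows is electronic energy at B3LYP-D3(BJ)/def2-SVP in the gas phase, with each barrier counted from the complex of the two partners, wherever nothing else is named. The bond orders are of Wiberg's kind, in the IAO basis and the charges are IAO charges.

The atoms to watch are the pairs C8 with C2 and O3 with C9. In the calculation, the point at 2% of the stretch of the path in which the bonds change has an electronic energy at B3LYP-D3(BJ)/def2-SVP in the gas phase of 9.2 kcal/mol above the complex of the two partners, with 2.72 Å for C8-C2 (bond order 0.05), 2.46 Å for O3-C9 (0.07). The path has a single stage.

How high is the barrier of this step? The calculation arrives at a barrier that comes to 18.4 kcal/mol above the complex of the two partners, in electronic energy at B3LYP-D3(BJ)/def2-SVP in the gas phase. Beside it stands a barrier that comes to 20.8 kcal/mol above the complex of the two partners, in electronic energy at ωB97M-V/def2-TZVP//B3LYP-D3(BJ)/def2-SVP in the gas phase.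

Where does the transition state lie? The transition state lies at 41% of the stretch of the path in which the bonds change. How far have the two forming bonds come at that structure? At the transition state the two forming bonds stand, on average, at 31% of their change in bond order; under 40% counts as early and over 60% as late, so it is early; the per cent of the stretch measures something else, the place on the way. For C8-C2 and O3-C9 themselves, the point at 41% of the stretch of the path in which the bonds change has an electronic energy at B3LYP-D3(BJ)/def2-SVP in the gas phase of 18.4 kcal/mol above the complex of the two partners, with 2.28 Å for C8-C2 (bond order 0.29), 2.04 Å for O3-C9 (0.34).

The point at 41% of that stretch is not the path's end: its energy stands 56.9 kcal/mol above the minimum at the product end of the path. The step comes out with a -38.5 kcal/mol reaction energy between the minima at the two ends of the path, in electronic energy at B3LYP-D3(BJ)/def2-SVP in the gas phase.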